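In `C/[C:8](O)=[CH:2]\[CH2:9][NH:4]C>>C[C:8](O)([CH:2]=[CH2:9])[NH:4]C`, N4-C8 has to form and C9-N4 has to break. A class means here the same pattern of bonds that form, break or change their order, between the same elements; its members are steps of two public data sets, computed anew.

What are you looking at on the left? You have an enol with a secondary amine at the end of its chain, and neither side of the arrow carries a formal charge. Start at C8: it bears a methyl group and a hydroxyl group, and it is doubly bonded to C2. C2 carries one hydrogen and is joined to C9, a methylene carbon. C9 holds N4, and N4 bears one hydrogen and a methyl group. Now walk along the chain from the nitrogen: you meet N4, then C9, then C2, then C8.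

Which partner does N4 give up, and which one does it take? It gives up C9 and takes C8, and its hydrogen and its methyl group stay on it. What happens to the double bond in the same step? C8-C2 drops to a single bond, and C9-C2 rises to a double bond. Do you need to track any hydrogen here? Every hydrogen stays on its atom, the hydroxyl hydrogen included, and the two sides are isomers. At the saddle point, N4, C9, C2 and C8 form a ring of four atoms.

What is new on the right? C8 now bears N4 beside its hydroxyl group, its methyl group and C2, and the chain ends in a vinyl group, with C9 as its methylene end.

The geometries come from B3LYP-D3(BJ)/def2-SVP; the barriers, electronic energies in the gas phase, count from the minimum at the reactant end of the path. This step's barrier is 70.7 kcal/mol at B3LYP/def2-SVP and 69.4 kcal/mol at B3LYP-D3(BJ)/def2-SVP: it moves by -1.3 kcal/mol. That move has a median of -0.4 kcal/mol in its class (181 steps computed alike) and runs from -1.1 kcal/mol to +0.1 kcal/mol in eight of ten: this step lies under the lower end of that span. Between B3LYP/def2-SVP and B3LYP-D3(BJ)/def2-SVP the class's median move is small, -0.4 kcal/mol: on a next step of this class computed alike it is the allowance that counts: 0.7 kcal/mol around the barrier at B3LYP/def2-SVP with the median added, as in eight of ten or more of these steps. For this step the sum did not come within the allowance: 70.3 kcal/mol, 0.9 kcal/mol from its barrier at B3LYP-D3(BJ)/def2-SVP; with nothing added the two barriers lie 1.3 kcal/mol apart; this step is one of the 181 steps counted.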